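The step `C[O:8][CH:9](O)[CH2:4][N+:2](=O)[O-]>>C[O:8][CH2:4][CH:9](O)[N+:2](=O)[O-]` has to make C9-N2 and C4-O8 and has to break C9-O8 and C4-N2. The steps of one class all share one pattern of changing bonds between the same elements; in this step a carbon-nitrogen bond forms, a carbon-oxygen bond forms, a carbon-nitrogen bond breaks and a carbon-oxygen bond breaks; the members are steps that start from one molecule, taken from two public data sets and computed anew. Of a structure only the changing bonds, and which of them have an atom in common, decide on membership; 10 non-hydrogen atoms is the largest member's size.

What is the starting molecule? It has a backbone of two carbons and no ring. C9 carries one hydrogen, a hydroxyl group and a methoxy group attached through O8. C4 is a methylene carbon attached to C9 and to N2, the nitrogen of a nitro group. N2 bears a formal positive charge and one of its oxygens a formal negative charge, and the molecule as a whole is neutral. Of the two carbons, C9 holds two oxygens and C4 holds none.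

Which atoms react? They are C4, C9, N2 and O8, and at the saddle point the reacting atoms form a ring of four atoms.

What is new in the product? It holds the new bonds C4-O8 and C9-N2. C4 is now a methylene carbon bearing the methoxy group, and C9 bears one hydrogen, the hydroxyl group and the nitro group. Reactant and product have the same atoms, so the step is a rearrangement within one molecule.

Both barriers are electronic energies in the gas phase, counted from the minimum at the reactant end of the path, on geometries from B3LYP-D3(BJ)/def2-SVP. 75.6 kcal/mol at B3LYP-D3(BJ)/def2-SVP, 80.9 kcal/mol at ωB97M-V/def2-TZVP: this step's barrier moves by +5.3 kcal/mol between the two. The 107 steps of its class computed alike show +1.4 kcal/mol in the median for that change, eight of ten between -1.9 kcal/mol and +6.9 kcal/mol: this step lies inside that span. The class's median move, +1.4 kcal/mol, is smaller than the allowance, so it is the allowance that counts; take the barrier at B3LYP-D3(BJ)/def2-SVP of a next step computed alike and add the median of its class; the barrier at ωB97M-V/def2-TZVP should lie within 5.5 kcal/mol of that: the sum lay that near in eight of ten or more of the steps counted. This step's own barriers, 75.6 kcal/mol at B3LYP-D3(BJ)/def2-SVP and 80.9 kcal/mol at ωB97M-V/def2-TZVP, differ by 5.3 kcal/mol; adding the median gives 77.0 kcal/mol and leaves 3.9 kcal/mol: within the allowance. The 107 steps counted include this step.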